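`COC(=O)[N-:2][N+:8](C)=[CH2:9].FC(F)(F)[C:6]#[CH:1]>>COC(=O)[N:2]1[N:8](C)[CH2:9][CH:1]=[C:6]1C(F)(F)F`

`COC(=O)[N-:2][N+:8](C)=[CH2:9].CO[C:6]#[CH:1]>>COC(=O)[N:2]1[N:8](C)[CH2:9][CH:1]=[C:6]1OC`

Taken from left to right as drawn, each of the two reactions is a 1,3-dipolar cycloaddition of an azomethine imine to an alkyne.

One group separates the two reactions: the trifluoromethyl member has a trifluoromethyl group on C6 of the alkyne, and the methoxy member has a methoxy group, bonded to C6 through its oxygen. Two molecules stand on the left-hand side of each reaction. One is the azomethine imine, the same in both members: a chain of C9, N8 and N2, with a methylene end at C9, a methyl group and a formal plus charge on N8, and a methoxycarbonyl group and a formal minus charge on N2. The other is the terminal alkyne, with hydrogen on C1 and the changed group on C6. One neutral molecule stands on the right-hand side, with a five-membered ring of N2, N8, C9, C1 and C6. In both members, the right-hand side has two new bonds, C9-C1 and N2-C6. No bond breaks. C9-N8 drops from a double bond to a single bond, and C1-C6 drops from a triple bond to a double bond. The changed group sits on C6 on both sides, directly on an atom whose bonds change.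

The four numbers rest on the structures optimised at B3LYP-D3(BJ)/def2-SVP; both reaction energies are defined alike: the difference between the separate, relaxed molecules of the two sides, with the left-hand side subtracted; two reaction energies within 1.0 kcal/mol of each other are too close to call; otherwise the more negative one is named as the lower; only the level changes; the reaction energies stay electronic and in the gas phase. At M06-2X/def2-TZVP the reaction energy of the trifluoromethyl member is -65.7 kcal/mol and that of the methoxy member -66.0 kcal/mol: a difference of 0.3 kcal/mol, too close to call. The trifluoromethyl member's reaction energy at ωB97M-V/def2-TZVP amounts to -68.8 kcal/mol, the methoxy member's to -69.9 kcal/mol: the methoxy member is lower in reaction energy by 1.1 kcal/mol. The difference, the methoxy member's reaction energy less the trifluoromethyl member's, is what a formal exchange would cost or give: the methoxy member's reaction forwards together with the trifluoromethyl member's backwards. From M06-2X/def2-TZVP to ωB97M-V/def2-TZVP, -3.1 kcal/mol is the shift of the trifluoromethyl member's reaction energy and -3.9 kcal/mol that of the methoxy member's; the difference between the two changes by 0.8 kcal/mol, from -0.3 kcal/mol to -1.1 kcal/mol. For 79 counted pairs from 92 reactions of the class, a pair's difference changes by a median of 0.3 kcal/mol, against 3.1 kcal/mol for a reaction energy alone, both as sizes; in eight pairs out of ten the change is 0.5 kcal/mol or less; of 60 pairs with a lower member at M06-2X/def2-TZVP, that member is still the lower at ωB97M-V/def2-TZVP in 59, the other one in none, and the call is too close in 1; this pair is one of the pairs counted for the class. For a pair of the class that was not counted, take the difference at ωB97M-V/def2-TZVP to be its value at M06-2X/def2-TZVP: within 0.5 kcal/mol of that value eight times out of ten; of the 60 ranked pairs the ranking survives in 59; single reaction energies are shifted at least twice as much, 3.1 kcal/mol against 0.3 kcal/mol in the median; the 0.5 kcal/mol reflects how the differences scatter, not how accurate either level is. Carried over unchanged, this pair's difference would be off by 0.8 kcal/mol, outside the 0.5 kcal/mol allowed; no ranking can be given at M06-2X/def2-TZVP; at ωB97M-V/def2-TZVP the methoxy member is the lower.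

How often such an estimate holds was counted on some computed cases of the class; for further cases it may hold less often.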